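As drawn, `C[C:5]#[N+:4][CH2-:6].C[C:9]#[C:8]c1ccco1>>C[C:5]1=[N:4][CH2:6][C:8](c2ccco2)=[C:9]1C` carries a methyl group on C5 and another on C9, a furan ring on C8, and two hydrogens on C6. As drawn, from left to right, this step is a 1,3-dipolar cycloaddition of a nitrile ylide to an alkyne. In the nitrile ylide `C[C:5]#[N+:4][CH2-:6]`, the reacting chain runs from C5 through N4 to C6. C5 is joined to N4 by a triple bond, and its one other substituent is the methyl group. N4 carries the formal positive charge. C6 carries the formal negative charge and is a methylene end, joined to N4 by a single bond as drawn. In the alkyne `C[C:9]#[C:8]c1ccco1`, C9 and C8 share the triple bond, and neither bears a hydrogen. C9 holds a methyl group. C8 holds the furan ring, attached through a ring carbon next to the ring oxygen, so the two ends of the alkyne differ as drawn.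

Two bonds form in this step, and each joins one molecule to the other. C5-C9 forms between the methyl-bearing end of the chain and the methyl-bearing alkyne carbon. C6-C8 forms between the methylene end and the furan-bearing alkyne carbon. C9-C8 drops to a double bond. The product `C[C:5]1=[N:4][CH2:6][C:8](c2ccco2)=[C:9]1C` has a new five-membered ring, made up of C5, N4, C6, C8 and C9. The triple bond of the ylide is drawn there as a double bond, and the formal charges are gone. C6 now bears two hydrogens between N4 and C8, while C8 and C9 keep the furan ring and the methyl group on their new double bond.

Barriers from the separated molecules, in electronic energy, in the gas phase, on geometries optimised at B3LYP-D3(BJ)/def2-SVP. -6.7 kcal/mol: by so much this step's barrier moves from B3LYP/def2-SVP, 11.9 kcal/mol, to B3LYP-D3(BJ)/def2-SVP, 5.2 kcal/mol. For that change the class's median is -6.4 kcal/mol over 50 steps computed alike; eight of ten lie between -11.5 kcal/mol and -5.5 kcal/mol; this step lies inside that span. A next step of this class computed alike: its barrier at B3LYP/def2-SVP plus the class's median, give or take 5.1 kcal/mol, is what to expect at B3LYP-D3(BJ)/def2-SVP: it held in eight of ten or more of these steps. This step's own sum, 5.5 kcal/mol, misses its barrier at B3LYP-D3(BJ)/def2-SVP by 0.3 kcal/mol: within the allowance; taken as it is, the barrier at B3LYP/def2-SVP misses that at B3LYP-D3(BJ)/def2-SVP by 6.7 kcal/mol; this step is itself among the 50 steps counted.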